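The structures of `CC[C:9](=[O:7])/[C:8](c1ccoc1)=[C:2](/C)[O:5][C:1](C)=O>>CC/[C:9]([O:7][C:1](C)=O)=[C:8](\c1ccoc1)[C:2](C)=[O:5]` show an ethyl group on the carbonyl carbon C9, a furan ring on C8 and a methyl group on C2. The furan ring has five members and is bound through a ring carbon that is not adjacent to the ring oxygen; none of its atoms carries a label. In the reactant, C8 and C2 are joined by a double bond, and C2 also carries O5, which is bound to C1, the carbonyl carbon of an acetyl group. C9 is bound to O7 by a double bond and to C8 by a single bond. The reactant is thus a ketone at one end of the chain and an enol acetate at the other, and O5 and O7 stand on the same three-carbon stretch of C2, C8 and C9.

The product has the same skeleton with the roles exchanged: the acetyl group stands on O7, a double bond joins C9 and C8, and O5 is now a ketone oxygen on C2, next to the methyl group. One bond forms, O7-C1, and one bond breaks, O5-C1. The acetyl group thus passes from one oxygen to the other, and C1 keeps its methyl group and its own carbonyl oxygen. Along the chain, C9-C8 rises to a double bond, C2-O5 rises to a double bond, O7-C9 drops to a single bond and C8-C2 drops to a single bond. No hydrogen atom changes its place, and neither side bears a formal charge. The two sides differ in the group on the ketone carbon: ethyl in the reactant, methyl in the product.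

What does this passage of the acetyl group cost?

Energies are electronic, at B3LYP-D3(BJ)/def2-SVP; the barrier is counted from the minimum at the reactant end of the path; each number in a solvent rests on single points at the gas-phase geometries and is set against the gas phase; 0.5 kcal/mol or less counts as about the same. The calculation gives this acetyl transfer a barrier of 11.1 kcal/mol in the gas phase. The conductor-like model leaves the barrier unchanged to the tenth of a kcal/mol in acetonitrile and leaves it unchanged to the tenth of a kcal/mol in toluene: both count as about the same as in the gas phase. SMD lowers the barrier by 0.3 kcal/mol in acetonitrile and lowers it by 0.4 kcal/mol in toluene: both count as about the same as in the gas phase. Which of the two continuum models is used, the conductor-like one or SMD, moves the barrier by no more than 0.5 kcal/mol for either solvent. The charges are IAO charges. The labelled atoms are, as drawn, the acetyl carbon C1, the oxygens O5 and O7, and the chain carbons C2, C8 and C9; at them O7-C1 forms, O5-C1 breaks, C9-C8 and C2-O5 rise to double bonds, and O7-C9 and C8-C2 drop to single bonds. Signs aside, the labelled atoms bear 0.15 e more charge at the transition state than at the reactant end of the path. Take 100 steps computed alike whose labelled atoms bear over 0.10 e more charge, signs aside, at the transition state: acetonitrile in the conductor-like model lowers the barrier in 62 of them, leaves it about the same in 21 and raises it in 17; this step is among the 21 with about the same barrier; in SMD acetonitrile leaves this step's barrier about the same.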